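The bonds to make and break can be read straight off the labelled reaction: `c1cc2cc(ccc2cc1-c1ccc(c([CH:11]=[O:5])c1)OC)OC.[C:3]([C@@H]1CCC[N:1]1[C:9]1CCCC[CH:10]=1)([OH:2])=O>>c1c2ccc(OC)cc2ccc1-c1cc(c(OC)cc1)[C@H:11]([C@H:10]1CCCC/[C:9]1=[N+:1]1\CCC[C@H]1[C:3](=O)[O-:2])[OH:5]`. C11-C10 forms, joining the aldehyde carbon of the substrate to the ring carbon of the cyclohexanone proline enamine. O5-H2 forms and H2-O2 breaks, so the hydrogen of the acid group goes over to the aldehyde oxygen. The step is an addition of a proline enamine to an aldehyde. The drawn structures also show that C9-C10 becomes a single bond, N1-C9 becomes double and C11-O5 drops to a single bond. In the product, N1 carries a positive formal charge and O2 a negative one.

A chemist reading this result wants one number: how high is the saddle point? But which kind of energy does that number use, and from where is it counted?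

For the figures below, numbers mean gas-phase electronic energy, counted from the separate molecules, where nothing else is named. A neural network potential named OrbMol v2 yielded both energies and geometries. The plain figure for this step is a barrier of 5.5 kcal/mol, in electronic energy, above the separate molecules. The path began from one starting conformer.

The calculation also goes on to free energy, with the low modes treated after Grimme. That treatment places each vibration between an oscillator on a spring and a free rotor, and the softer the vibration, the closer to the rotor. Free energy (low modes treated after Grimme, at 298 K and 1 atm) instead of electronic energy raises the barrier counted from the separate molecules by 15.8 kcal/mol. As a free energy, the step has a barrier of 21.3 kcal/mol, in free energy, above the isolated molecules.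

Is there a second place to count from? From the complex of both partners the electronic barrier is 16.5 kcal/mol higher than from the isolated molecules. This count gives a barrier of 22.0 kcal/mol, in electronic energy, above the partners' complex. The free-energy figure on the same count is a barrier of 21.8 kcal/mol, in free energy, above the complex of the two partners.

Where does the step lead? The step carries a 3.5 kcal/mol reaction energy, in electronic energy, between the two end minima (a count that starts at the reactant complex). The potential was trained to match ωB97M-V/def2-TZVPD. The energy of the saddle point was lowered by three tenths of a kcal/mol, a correction fitted to DFT on similar steps.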